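`CO[c:3]1o[cH:5][cH:2][cH:6]1.C[N:1]=[O:9]`

Look at the two molecules with me, with nothing but the drawings to go on. The forecaster thought at once of a cycloaddition in which the furan would serve as the four-carbon component and the nitroso group as the two-atom component. The forecaster reasoned that the methoxy group on C3 should push electron density through the ring toward C5. It reasoned that C5 should therefore be the carbon that reaches out to the nitroso group. C3 was thought to be the centre that could carry positive charge until the other bond was made. From this the forecaster concluded that C5-O9 would be the tighter contact at the saddle point, and that C3-N1 would still be a long contact there. What about the height of the climb? The forecaster argued that the furan would have to give up its cyclic conjugation and that C3 would have to pyramidalise, while it thought that the pairing of the two reactants should keep the cost down. With one bond pictured as made in part and the other as long, the forecaster judged that the transition state would be central.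

Now let us fix the names, and then you can follow the atoms. In what follows, partner A is `CO[c:3]1[cH:6][cH:2][cH:5]o1`, which bears C2, C3, C5 and C6, and partner B is `C[N:1]=[O:9]`, which bears N1 and O9. Read the drawings: C3 carries the methoxy group and sits next to the ring oxygen, and C5 sits on the other side of that oxygen. In the product C3-N1 forms and C5-O9 forms, and the reacting atoms make up a ring of six at the transition state, which is endo.

How close have the atoms come at the saddle point? Start with the nitrogen end, where the optimised structure has a C3-N1 distance of 1.67 Å at the transition state. On that distance, the forecast of 2.35 Å for C3-N1 is 0.68 Å longer than the calculated value. Then the oxygen end: here the geometry shows a C5-O9 distance of 2.08 Å. The forecast of 2.02 Å for C5-O9 is 0.06 Å shorter than the calculated value and counts as a hit. But the forecast that C5-O9 would be the tighter contact and C3-N1 the long one does not hold: C3-N1 is the shorter of the two.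

Lengths are one way to look at a bond; you can also ask what share of its change each has made. One convention before that: by bond order is meant the Wiberg bond order in the IAO basis, by charge the IAO charge, at B3LYP-D3(BJ)/def2-SVP. With that settled, C3-N1 has made 75% of its change in bond order at the transition state, and C5-O9 has made 37% of its change in bond order. For the pair, the two forming bonds have made 56% of their change in bond order on average. Where does that place the saddle point along the path? The blind forecast that the transition state would be central holds: the transition state is central.

That leaves the energy, and you need to know how it is counted: energies are given in electronic energy at ωB97M-V/def2-TZVP//B3LYP-D3(BJ)/def2-SVP in the gas phase, unless something else is named, and a barrier is counted from the separated molecules. How high is the climb? The calculation gives a barrier in electronic energy above the separated molecules at ωB97M-V/def2-TZVP//B3LYP-D3(BJ)/def2-SVP in the gas phase that comes to 13.0 kcal/mol. Against this number, the blind forecast of 15.0 kcal/mol for the barrier in electronic energy above the separated molecules at ωB97M-V/def2-TZVP//B3LYP-D3(BJ)/def2-SVP in the gas phase lies 2.0 kcal/mol over the calculated value and counts as a hit.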